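`Clc1ccc([C:7]2(c3ccc(Cl)cc3)[N:4]=[N:2][CH2:9][S:6]2)cc1`

Two chlorophenyl groups sit on C7, the ring carbon that also carries S6 and N4. On the other side of the ring, C9 is a methylene carbon between S6 and N2. The five-membered ring holds N2 and N4 joined by a double bond. The step as drawn is `Clc1ccc([C:7]2(c3ccc(Cl)cc3)[N:4]=[N:2][CH2:9][S:6]2)cc1>>Clc1ccc([C-:7](c2ccc(Cl)cc2)[S+:6]=[CH2:9])cc1.[N:4]#[N:2]`.

The step drawn here, read from left to right, is a loss of dinitrogen from a 2,5-dihydro-1,3,4-thiadiazole to a reactive thiocarbonyl ylide, which goes on to a thiirane in the Barton-Kellogg olefination.

What must change? C9-N2 and N4-C7 break, and N2 and N4 leave as dinitrogen. C9-S6 rises to a double bond, and N2-N4 to a triple bond. In the product as drawn, S6 carries the positive formal charge and C7 the negative one, with both chlorophenyl groups still on C7.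

The saddle point of this step and the minima on both sides were optimised at B3LYP-D3(BJ)/def2-SVP in the gas phase. Every other level is a single point on those geometries. How high is the barrier at each level, and how far apart do the numbers lie?

Before any number, the convention: unless something else is named, an energy here is an electronic energy at B3LYP-D3(BJ)/def2-SVP in the gas phase, and a barrier is counted from the reactant at its lowest located minimum. The geometry's own level gives a barrier in electronic energy above the reactant at its lowest located minimum at B3LYP-D3(BJ)/def2-SVP in the gas phase that comes to 19.4 kcal/mol. The first single point gives a barrier in electronic energy above the reactant at its lowest located minimum at B3LYP/def2-SVP//B3LYP-D3(BJ)/def2-SVP in the gas phase that comes to 20.3 kcal/mol. A second one, on another basis set, gives a barrier in electronic energy above the reactant at its lowest located minimum at B3LYP/6-31G(d)//B3LYP-D3(BJ)/def2-SVP in the gas phase that comes to 20.1 kcal/mol. Another functional on the def2-SVP basis brings a barrier in electronic energy above the reactant at its lowest located minimum at PBE0-D3(BJ)/def2-SVP//B3LYP-D3(BJ)/def2-SVP in the gas phase that comes to 25.1 kcal/mol. The last single point comes with a barrier in electronic energy above the reactant at its lowest located minimum at ωB97M-V/def2-TZVP//B3LYP-D3(BJ)/def2-SVP in the gas phase that comes to 24.9 kcal/mol.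

And how do the two sides of the equation lie against each other? The geometry's own level has a reaction energy of 2.9 kcal/mol in electronic energy between the separate, relaxed molecules of the two sides at B3LYP-D3(BJ)/def2-SVP in the gas phase. The first single point has a reaction energy of -2.3 kcal/mol in electronic energy between the separate, relaxed molecules of the two sides at B3LYP/def2-SVP//B3LYP-D3(BJ)/def2-SVP in the gas phase. The second brings a reaction energy of 1.4 kcal/mol in electronic energy between the separate, relaxed molecules of the two sides at B3LYP/6-31G(d)//B3LYP-D3(BJ)/def2-SVP in the gas phase. The third brings a reaction energy of 9.9 kcal/mol in electronic energy between the separate, relaxed molecules of the two sides at PBE0-D3(BJ)/def2-SVP//B3LYP-D3(BJ)/def2-SVP in the gas phase. The last comes with a reaction energy of 0.4 kcal/mol in electronic energy between the separate, relaxed molecules of the two sides at ωB97M-V/def2-TZVP//B3LYP-D3(BJ)/def2-SVP in the gas phase.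

What remains is the size of each shift in the barrier, taken against the geometry's own level. What does the dispersion term do? At B3LYP-D3(BJ)/def2-SVP, in electronic energy, the D3(BJ) dispersion term moves the barrier, counted from the reactant at its lowest located minimum, by 0.9 kcal/mol, which counts as about the same. For the change of basis set with the dispersion term also dropped, going from B3LYP-D3(BJ)/def2-SVP to B3LYP/6-31G(d)//B3LYP-D3(BJ)/def2-SVP, in electronic energy in the gas phase, moves the barrier, counted from the reactant at its lowest located minimum, by 0.7 kcal/mol, which counts as about the same. For the next level, going from B3LYP-D3(BJ)/def2-SVP to PBE0-D3(BJ)/def2-SVP//B3LYP-D3(BJ)/def2-SVP, in electronic energy in the gas phase, raises the barrier, counted from the reactant at its lowest located minimum, by 5.7 kcal/mol. For the last level, going from B3LYP-D3(BJ)/def2-SVP to ωB97M-V/def2-TZVP//B3LYP-D3(BJ)/def2-SVP, in electronic energy in the gas phase, raises the barrier, counted from the reactant at its lowest located minimum, by 5.5 kcal/mol.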